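`CC(=O)[CH:1]=[N+:8]=[N-:7].C1CC[C:9](=[S:6])C1`

An acetyl group and one hydrogen sit on C1, the carbon end of the diazo unit in `CC(=O)[CH:1]=[N+:8]=[N-:7]`. Next to C1, N8 carries the formal positive charge, and the terminal N7 carries the formal negative charge. In `C1CC[C:9](=[S:6])C1`, C9 is a member of a five-membered carbon ring, has two ring methylene groups as neighbours and bears S6 through a double bond. The two molecules are drawn in `CC(=O)[CH:1]=[N+:8]=[N-:7].C1CC[C:9](=[S:6])C1>>CC(=O)[C@H:1]1[N:8]=[N:7][C:9]2(CCCC2)[S:6]1`.

As drawn, from left to right, this step is a 1,3-dipolar cycloaddition of a diazo compound to a thiocarbonyl group.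

Two bonds form: C1-S6 joins the carbon end of the diazo unit to the sulfur, and N7-C9 joins the terminal nitrogen to the thiocarbonyl carbon. C1-N8 drops to a single bond, and S6-C9 drops to a single bond. The product `CC(=O)[C@H:1]1[N:8]=[N:7][C:9]2(CCCC2)[S:6]1` has a new five-membered ring through C1, N8, N7, C9 and S6, and it carries no formal charges. C1 now bears S6 beside its acetyl group, hydrogen and N8, and is drawn as a stereocentre. C9 now bears N7 and S6 and is the spiro atom shared with the carbon ring.

On geometries from B3LYP-D3(BJ)/def2-SVP throughout: electronic energies in the gas phase, with barriers from the separated molecules. +4.8 kcal/mol: by so much this step's barrier moves from B3LYP-D3(BJ)/def2-SVP, 7.0 kcal/mol, to ωB97M-V/def2-TZVP, 11.8 kcal/mol. That move has a median of +4.2 kcal/mol in its class (41 steps computed alike) and runs from +3.2 kcal/mol to +5.0 kcal/mol in eight of ten: this step lies inside that span. Take the barrier at B3LYP-D3(BJ)/def2-SVP of a next step computed alike and add the median of its class; the barrier at ωB97M-V/def2-TZVP should lie within 1.0 kcal/mol of that: of the steps counted, eight of ten or more bear that out. This step's own barriers, 7.0 kcal/mol at B3LYP-D3(BJ)/def2-SVP and 11.8 kcal/mol at ωB97M-V/def2-TZVP, differ by 4.8 kcal/mol; adding the median gives 11.2 kcal/mol and leaves 0.6 kcal/mol: within the allowance. This step is one of the 41 steps counted.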